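`c1(CO)oc([C@H:1]([CH:5]2[CH2:2][CH2:3][CH2:4][CH2:6][CH2:7]2)Nc2ccccc2)c(c(c1)=O)O`

Every bond stays in place in this step, and the pyranone ring keeps its hydroxyl, its carbonyl and its hydroxymethyl arm exactly as drawn, with the anilino nitrogen and its phenyl ring still attached at C1. Start and end share the same drawing: `c1(CO)oc([C@H:1]([CH:5]2[CH2:2][CH2:3][CH2:4][CH2:6][CH2:7]2)Nc2ccccc2)c(c(c1)=O)O`. The moving part is the cyclohexane ring, C5-C7-C6-C4-C3-C2, which joins the rest of the molecule only through the bond C1-C5. In that ring, C7 and C2 are the neighbours of C5, and C4 lies on the far side. Think of the pyranone half as a fixed frame and of this ring as the part that changes shape. What happens here is a cyclohexane ring moving out of its chair. The chair is the one in which C1 on C5 is equatorial. From the chair the ring goes over to a twist-boat. OrbMol v2 (a neural network potential) gave both geometries and energies.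

The forecaster began from the parent ring: on the way out of the chair, the atoms had to pass a half-chair-like region where neighbouring ring bonds sat almost eclipsed and some ring angles opened, and that torsional and angle strain was taken to set the barrier. The group on C5 looked bulky, with C1 carrying both the anilino nitrogen and the pyranone ring, yet it was the only non-hydrogen substituent on C5, and the ring could keep C1 pseudo-equatorial as it moved. The side chain could also turn to ease contacts with the hydrogens on C7 and C2, so the forecaster allowed only a small penalty at the top. The hydrogen bonding around the hydroxyl, carbonyl and amino groups lay outside the moving ring and was expected to survive and add little. The twist-boat was judged to keep some eclipsing and a cross-ring contact, and an isoclinal placement of C1 might add a little strain that side-chain relaxation could offset. The forecast therefore stayed by the values of the parent ring, with the barrier a touch above them.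

The zero is the starting form, in gas-phase electronic energy. On the calculated path, the ring climbs over an 11.1 kcal/mol barrier. The barrier belongs to a single starting conformer. The end lies 5.7 kcal/mol above the start, and the ring then has a return barrier of 5.4 kcal/mol. The total pucker of the ring reads 0.59 Å at the top, against 0.58 Å in the chair and 0.78 Å in the twist-boat. The potential was trained to match ωB97M-V/def2-TZVPD. On the barrier the forecaster named 11.0 kcal/mol, which is 0.1 kcal/mol too low. The guess for end minus start, 6.0 kcal/mol, was 0.3 kcal/mol too high. This is the first leg of a ring inversion; the way on to the other chair was not computed.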